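Which bonds have to be made and broken in `[CH:5]#[N+:3][NH-:4].C[C:9](CO)=[CH2:8]>>C[C@:9]1(CO)[CH:5]=[N:3][NH:4][CH2:8]1`? The step drawn here, read from left to right, is a 1,3-dipolar cycloaddition of a nitrile imine to an alkene. You make two bonds: C5-C9 forms and N4-C8 forms. You lose none outright: C9-C8 drops to a single bond, and C5-N3 is drawn triple on the left and double on the right. What are the two molecules? In `[CH:5]#[N+:3][NH-:4]`, a chain of three heavy atoms, C5 carries one hydrogen, N3 bears the formal positive charge, and N4 carries one hydrogen and the formal negative charge. In `[CH2:8]=[C:9](C)CO`, C8 is a methylene end, and C9 carries a methyl group and a hydroxymethyl group. And the product? `C[C@:9]1(CO)[CH:5]=[N:3][NH:4][CH2:8]1` is a five-membered ring of C9, C5, N3, N4 and C8, with no formal charges, and C9 is drawn as a stereocentre. The zero of every barrier is the separated molecules; the geometries are those optimised in the gas phase, and a solvent model enters by single-point energies on them; one level serves throughout, B3LYP-D3(BJ)/def2-SVP, and the energies are electronic. For this step the calculation gives a barrier of 6.9 kcal/mol in the gas phase and of 9.5 kcal/mol in a conductor-like polarizable continuum model of acetonitrile, a shift of +2.6 kcal/mol with the change of medium. Across the 217 steps counted in this class, the median shift of the barrier is +2.2 kcal/mol; eight of ten lie between +1.4 kcal/mol and +3.0 kcal/mol; this step belongs to those counted and lies within that span. Should a further step of the class come up, to get the barrier in the conductor-like model of acetonitrile, add 2.2 kcal/mol to the one in the gas phase, the margin being 0.8 kcal/mol, the span's greatest distance from the median; the margin tells how well the one medium's barrier can stand in for the other's, nothing on the continuum model's accuracy. Carried out on this step, the rule gives 6.9 kcal/mol plus 2.2 kcal/mol, that is 9.1 kcal/mol, beside 9.5 kcal/mol computed in the conductor-like model of acetonitrile; the gap, 0.4 kcal/mol, lies inside the margin; the barrier in the gas phase, left as it is, lies 2.6 kcal/mol from the value computed in the conductor-like model of acetonitrile.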